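Notes to self, starting at the reactant end of the path, with every bond still as drawn. The reactant is `C/[CH:4]=[CH:1]\[C@@H:3](C)[C:7](N)=O`. C3 is a stereocentre that carries a methyl group, a hydrogen, the alkene carbon C1 and the amide carbon C7. C1 is double-bonded to C4, and C4 bears the other methyl group. The product is `C[C@@H:4]([C:7](N)=O)/[CH:1]=[CH:3]/C`. Here the amide carbon C7 sits on C4, and the double bond lies between C1 and C3. The whole reaction with its labels: `C/[CH:4]=[CH:1]\[C@@H:3](C)[C:7](N)=O>>C[C@@H:4]([C:7](N)=O)/[CH:1]=[CH:3]/C`.

So the amide group moves from one end of the three-carbon unit C3, C1, C4 to the other end. Reading the bonds off the drawings: C3-C7 breaks. C7-C4 forms. C3-C1 rises to a double bond. C1-C4 drops to a single bond. The reacting atoms C1, C3, C4 and C7 form a ring of four atoms at the transition state, with C7 bridging the two ends of the carbon chain.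

Questions to carry along the path. Where in the stretch of bond change does the transition state lie? Do C3-C7 and C7-C4 change together or one after the other? How high is the barrier for an amide carbon that has to cross between two carbons?

Two conventions to fix, so that I do not have to look them up again. For everything on bonding, by bond order is meant the Wiberg bond order in the IAO basis. For the energies, unless something else is named, an energy here is an electronic energy at B3LYP-D3(BJ)/def2-SVP in the gas phase, and a barrier is counted from the minimum at the reactant end of the path.

Now the walk. The thing to watch at the start of the stretch is C7 and its distance to each of its two partners, C3 and C4. In the calculation, at 2% of the stretch of the path in which the bonds change the electronic energy at B3LYP-D3(BJ)/def2-SVP in the gas phase is 29.7 kcal/mol above the minimum at the reactant end of the path, with C7-C4 at 2.60 Å (bond order 0.05), C3-C7 at 1.66 Å (0.86).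

Next thing to look for is the top of the path, and what the two contacts of C7 are like there. On its location, the transition state comes at 47% of the stretch of the path in which the bonds change. In detail, at 47% of the stretch of the path in which the bonds change the electronic energy at B3LYP-D3(BJ)/def2-SVP in the gas phase is 75.3 kcal/mol above the minimum at the reactant end of the path, with C7-C4 at 2.20 Å (bond order 0.25), C3-C7 at 2.18 Å (0.26). By the measure of bond progress, judged by how far the bond changes have come, the transition state is central.

That top defines the barrier. The path's own value is a 75.3 kcal/mol barrier in electronic energy above the minimum at the reactant end of the path at B3LYP-D3(BJ)/def2-SVP in the gas phase. The single-point refinement on the same geometry yields an 80.8 kcal/mol barrier in electronic energy above the minimum at the reactant end of the path at ωB97M-V/def2-TZVP//B3LYP-D3(BJ)/def2-SVP in the gas phase.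

Past the top, the place to look is the far end of the stretch, again at C7 and its two partners. The computed path shows that at 97% of the stretch of the path in which the bonds change the electronic energy at B3LYP-D3(BJ)/def2-SVP in the gas phase is 28.0 kcal/mol above the minimum at the reactant end of the path, with C7-C4 at 1.66 Å (bond order 0.86), C3-C7 at 2.61 Å (0.05).

What remains is the question of sequence for the two bonds to C7. The midpoints of the two changes come as follows: C3-C7 reaches half of its change at 33% of the stretch of the path in which the bonds change, and C7-C4 reaches half of its change at 62% of that stretch. The overall ordering is that along the path C3-C7 changes before C7-C4.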